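`C[C:2](C)=[S+:4][O-:5].C[C:8]#[CH:1]>>C[C:2]1(C)[S:4][O:5][C:8](C)=[CH:1]1`

`C[C:2](C)=[S+:4][O-:5].FC(F)[C:8]#[CH:1]>>C[C:2]1(C)[S:4][O:5][C:8](C(F)F)=[CH:1]1`

Each of the two reactions drawn here, read from left to right, is a 1,3-dipolar cycloaddition of a sulfine (a thiocarbonyl oxide) to an alkyne.

The single change between the two structures is the group on C8 of the alkyne: a methyl group in the methyl member, a difluoromethyl group in the difluoromethyl member. C8 is a reacting atom, one of the two alkyne carbons, and the varied group is bonded directly to it. The other alkyne carbon, C1, is a terminal carbon bearing one hydrogen. The partner of the alkyne is the same sulfine in both members: C2 carries two methyl groups and is doubly bonded to S4, which bears a formal positive charge and is singly bonded to O5, which bears a formal negative charge. In both reactions two bonds form: C2-C1 joins the sulfine carbon to the terminal alkyne carbon, and O5-C8 joins the sulfine oxygen to the substituted alkyne carbon. C2-S4 drops to a single bond, and C1-C8 drops to a double bond. Each product is a neutral five-membered ring of C2, S4, O5, C8 and C1, with sulfur and oxygen adjacent. In it C2 keeps both methyl groups, and C8 holds the group of its member on the ring double bond.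

For either member a barrier is the height above the separated molecules; one set of geometries, from B3LYP-D3(BJ)/def2-SVP, serves both levels; no lower barrier is named where the two lie within 1.0 kcal/mol; the kind of energy and the medium stay the same throughout: electronic energy, in the gas phase. At M06-2X/def2-TZVP one finds a barrier of 24.1 kcal/mol for the methyl member and of 21.5 kcal/mol for the difluoromethyl member; the gap is 2.6 kcal/mol, and the lower barrier is the difluoromethyl member's. The barriers at ωB97M-V/def2-TZVP are 23.6 kcal/mol for the methyl member and 21.0 kcal/mol for the difluoromethyl member; between the two lies a gap of 2.6 kcal/mol, the difluoromethyl member being the lower. The change from M06-2X/def2-TZVP to ωB97M-V/def2-TZVP moves the methyl member's barrier by -0.5 kcal/mol and the difluoromethyl member's by -0.5 kcal/mol: taken as the difluoromethyl member's barrier less the methyl member's, the gap is -2.6 kcal/mol before the change and after, no move to the tenth. Among 566 counted pairs that 461 reactions of the class form, 0.6 kcal/mol is the median size of a barrier's move and 0.2 kcal/mol that of a gap's; eight of ten gaps move by 0.5 kcal/mol or less; the order that is called at M06-2X/def2-TZVP, in 259 pairs, stands at ωB97M-V/def2-TZVP in 251, is turned round in none and is too close to call in 8; this pair is among those counted. When a further pair of the class is taken up, carry the gap over from M06-2X/def2-TZVP to ωB97M-V/def2-TZVP unchanged and allow 0.5 kcal/mol, which covers eight cases of ten; a single barrier is another matter: its median move, 0.6 kcal/mol, is at least twice the gap's, 0.2 kcal/mol; what is counted is how the change of level carries through a pair, not the error of either level. The gap of this pair moves by 0.0 kcal/mol, which lies within the 0.5 kcal/mol of eight in ten; the order of the two holds, with the difluoromethyl member the lower at M06-2X/def2-TZVP as at ωB97M-V/def2-TZVP.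

How often such an estimate holds was counted on some computed cases of the class; for further cases it may hold less often.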